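`C[N-:9][N+:1]#[C:3]C(F)(F)F.N#C/[CH:6]=[CH:4]/C#N`

Take the ring of atoms in which the bonds change: at the saddle point, N9, N1, C3, C6 and C4 stand as a ring of five reacting atoms. Where do those atoms come from? Read the reaction as drawn, from left to right: `C[N-:9][N+:1]#[C:3]C(F)(F)F.N#C/[CH:6]=[CH:4]/C#N>>C[N:9]1[N:1]=[C:3](C(F)(F)F)[C@H:6](C#N)[C@H:4]1C#N`.

Start with the first reactant, `C[N-:9][N+:1]#[C:3]C(F)(F)F`. What do you find along its chain? A methyl group sits on N9, which carries the formal negative charge. N9 is bonded to N1, which carries the formal positive charge, and N1 is joined by a triple bond to C3. C3 bears a trifluoromethyl group. Now the second reactant, `N#C/[CH:6]=[CH:4]/C#N`. Its reacting atoms are C6 and C4, joined by a double bond, and each of them bears one hydrogen and one cyano group. Both carbons carry the same groups, and only the labels tell them apart.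

As drawn, from left to right, this step is a 1,3-dipolar cycloaddition of a nitrile imine to an alkene.

Which bonds must you draw to get from the left side to the right? Two new bonds form: C3-C6 joins the carbon with the trifluoromethyl group to one alkene carbon, and N9-C4 joins the nitrogen with the methyl group to the other. And the bonds already there? C3-N1 drops to a double bond, and C6-C4 drops to a single bond. The nitrogen-nitrogen link is drawn single on both sides. Nothing breaks outright: every atom stays bonded to its old neighbours.

What stands on the right, then? It is `C[N:9]1[N:1]=[C:3](C(F)(F)F)[C@H:6](C#N)[C@H:4]1C#N`, a ring of five atoms in the order N9, N1, C3, C6, C4, closed by the bond from C4 back to N9. The formal charges are gone. N9 keeps its methyl group, C3 keeps its trifluoromethyl group, and C6 and C4 each keep a hydrogen and a cyano group. C6 and C4 are stereocentres as drawn, and they stand side by side in the ring. So C3, with its trifluoromethyl group, has a carbon with a cyano group as its neighbour, and N9, with its methyl group, has the other.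

A bond's progress is the share made of its change in Wiberg bond order from end to end of the path; the energies, electronic, in the gas phase, at B3LYP-D3(BJ)/def2-SVP, count from the complex of the two partners. 6.9 kcal/mol is the barrier, -52.3 kcal/mol the reaction energy. The saddle point has C3-C6 at 2.27 Å (bond order 0.26) and N9-C4 at 2.43 Å (bond order 0.20). 24%: so far, on the mean, the two forming bonds have come at the saddle point; over 273 steps of the class, computed alike, the median is 23%, and the middle eight tenths run from 19% to 26%: this step lies inside that span. Of these steps the half with a reaction energy of -56.0 kcal/mol or under has its saddle points at a median of 22%, the other half at 25%: in this class the bonds have come less far at the saddle points of the more downhill steps; this step is of the less downhill half. Three classes computed alike, in the order of their median reaction energies, each with that median and with the median of how far the bonds have come at its saddle points: this step's own class, 273 steps: -56.0 kcal/mol, 23%; 43 steps of the kind a 4 pi electrocyclic ring closure of a pentadienyl cation: -19.5 kcal/mol, 29%; 74 steps of the kind a loss of dinitrogen from a 2,5-disubstituted tetrazole to a nitrile imine: +20.4 kcal/mol, 68%. Eight of ten or more of the steps of this step's class keep within 4 points of its median; allow for as much on a next step of the class; less far the more downhill that next step is.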